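`Br[C:6]#[N+:7][O-:9].CCN(C)[C:8]#[N:1]`

Bromine sits directly on C6, the carbon end of the nitrile oxide `Br[C:6]#[N+:7][O-:9]`. Next to C6 stands N7, which carries the formal plus charge, and beyond N7 comes O9, which carries the formal minus charge. Its partner is the nitrile `CCN(C)[C:8]#[N:1]`. There, C8 bears a nitrogen with one ethyl group and one methyl group, and C8 is joined by a triple bond to N1, which bears nothing else. The whole step is drawn as `Br[C:6]#[N+:7][O-:9].CCN(C)[C:8]#[N:1]>>CCN(C)[c:8]1[o:9][n:7][c:6](Br)[n:1]1`. The step drawn here, read from left to right, is a 1,3-dipolar cycloaddition of a nitrile oxide to a nitrile.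

Two bonds form in this step. C6-N1 forms between the bromine-bearing carbon of the nitrile oxide and the open nitrogen end of the nitrile. O9-C8 forms between the negatively charged oxygen and the carbon that bears the ethyl-methyl nitrogen. At the saddle point, the reacting atoms C6, N7, O9, C8 and N1 form a ring of five atoms. C6-N7 is drawn as a triple bond in the nitrile oxide, and N1-C8 is drawn as a triple bond in the nitrile. N7-O9 is the link that already joins nitrogen to oxygen in the nitrile oxide.

What is new in the product `CCN(C)[c:8]1[n:1][c:6](Br)[n:7][o:9]1` is a five-membered ring, drawn with no formal charges, that holds all three of those old links as ring bonds. C6 now bears bromine and N1 as well as N7, and C8 bears O9 and N1 as well as the ethyl-methyl nitrogen.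

The geometries come from B3LYP-D3(BJ)/def2-SVP; the barriers, electronic energies in the gas phase, count from the separated molecules. This step's barrier is 13.5 kcal/mol at M06-2X/def2-TZVP and 10.7 kcal/mol at ωB97M-V/def2-TZVP: it moves by -2.8 kcal/mol. Over 56 steps of the class, computed alike, that change has a median of -2.9 kcal/mol; its middle eight tenths run from -3.3 kcal/mol to -2.1 kcal/mol: this step lies inside that span. The barrier at M06-2X/def2-TZVP with the class's median added came within 0.8 kcal/mol of the barrier at ωB97M-V/def2-TZVP in eight of ten or more of these steps: allow for as much on a next step of the class. For this step too the sum came within the allowance: 10.6 kcal/mol, 0.1 kcal/mol from its barrier at ωB97M-V/def2-TZVP; taken as it is, the barrier at M06-2X/def2-TZVP misses that at ωB97M-V/def2-TZVP by 2.8 kcal/mol; this step is one of the 56 steps counted.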